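Given `Fc1ccc([C:8]2=[CH:7][C@H:9]3O[C@@H:3]2[CH:4]=[CH:5]3)cc1>>Fc1ccc(-[c:8]2[cH:7][cH:9]o[cH:3]2)cc1.[CH:5]#[CH:4]`, the forecaster thought first that the two-carbon bridge of C4 and C5 would leave as acetylene and that the ring holding the oxygen would end up as a furan. The step drawn here, read from left to right, is a retro-Diels-Alder loss of an alkyne from a 7-oxanorbornadiene to a furan.

Look at the drawing before going further. The bridgeheads are C3 and C9, and the oxygen links them. C3 is bonded to C4, C9 is bonded to C5, and C4 and C5 share a double bond. The other bridge is the double bond between C8 and C7, and C8 carries the fluorophenyl group. The five-membered ring holds the oxygen, C3, C8, C7 and C9. C3-C4 and C9-C5 are the two bonds that break.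

The forecaster reasoned that both of these sigma bonds must stretch a long way before the new furan ring pays anything back. It reasoned that the fluorophenyl group should ease the climb a little by spreading the partial radical or positive character at C3, but this premise is mistaken: an aryl group on C8 can spread such character from C9, not from C3. The forecaster concluded that the barrier should sit a little beneath that of the parent case.

The same group should make the two bonds slightly unequal. From its mistaken premise about C3, the forecaster argued that conjugation with the aryl group on C8 should weaken C3-C4, so that C3-C4 would be the slightly longer bond at the transition state. C9-C5, next to the unsubstituted C7, was thought to stay the shorter one. The forecaster judged that the bonds would be only partly extended and the furan only partly formed at that point, and it concluded that the transition state should be central.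

Now for what the calculation gives. For the energies, the level is PBE0-D3(BJ)/def2-TZVP//B3LYP-D3(BJ)/def2-SVP in the gas phase and the energies are given in electronic energy, unless something else is named; a barrier is counted from the minimum at the reactant end of the path. The energy account opens with a reaction energy of 18.5 kcal/mol in electronic energy between the minima at the two ends of the path at PBE0-D3(BJ)/def2-TZVP//B3LYP-D3(BJ)/def2-SVP in the gas phase. The climb itself comes out as a 41.5 kcal/mol barrier in electronic energy above the minimum at the reactant end of the path at PBE0-D3(BJ)/def2-TZVP//B3LYP-D3(BJ)/def2-SVP in the gas phase. The blind forecast of 33.0 kcal/mol for the barrier in electronic energy above the minimum at the reactant end of the path at PBE0-D3(BJ)/def2-TZVP//B3LYP-D3(BJ)/def2-SVP in the gas phase was 8.5 kcal/mol too low.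

The saddle point is a true one, with a single imaginary frequency of 558i cm-1, and the path runs in one stage. The two breaking bonds open with C9-C5 measuring 1.55 Å at the reactant end of the path and C3-C4 measuring 1.55 Å. The optimised structure then has C9-C5 measuring 2.23 Å at the transition state. The forecast of 2.12 Å for C9-C5 was 0.11 Å too short, which counts as a hit. The bond on the aryl side of the molecule comes in with C3-C4 measuring 2.10 Å. The forecast of 2.20 Å for C3-C4 was 0.10 Å too long, which counts as a hit. Side by side, C3-C4 at the transition state, 2.10 Å, is shorter than C9-C5, 2.23 Å. The forecast that C3-C4 would be the longer of the two does not hold.

Distances tell only part of it, and bond orders fill in the rest. Here, bond orders are Wiberg bond orders in the IAO basis and charges are IAO charges, at B3LYP-D3(BJ)/def2-SVP. The bond order of C3-C4 at the transition state, 0.42, is larger than that of C9-C5, 0.36. Inside the departing bridge the structure has a C4-C5 bond order of 2.49 at the transition state. Around the ring holding the oxygen there is a C9-C7 bond order of 1.34, a C8-C3 bond order of 1.25 and a C7-C8 bond order of 1.47.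

The bridge carbons can be followed by their charges. One end of the bridge appears as C4 with a charge of -0.16 e at the reactant end of the path, then as C4 with a charge of -0.21 e at the transition state. The other end appears as C5 with a charge of -0.15 e at the reactant end of the path, then as C5 with a charge of -0.22 e at the transition state.

The motion across the saddle point divides between the two bonds as well: of the stretching of the two breaking bonds in the imaginary mode, C9-C5 makes up 44%. For the partner, of the stretching of the two breaking bonds in the imaginary mode, C3-C4 makes up 56%. The structure carries a synchronicity of 0.95 at the transition state.

That leaves how far the step has come. C9-C5 stands at 63% of its change in bond order at the transition state, and C3-C4 stands at 57% of its change in bond order. The two breaking bonds have made 60% of their change in bond order on average. The blind forecast that the transition state would be central holds: the saddle point is central.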